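Exam question: how far along its path does the saddle point of the step `C[C:8](CO)=[CH2:4].C[C:9](=[O:10])[O:3][OH:5]>>C[C@@:8]1(CO)[CH2:4][O:5]1.C[C:9]([OH:10])=[O:3]` lie, and where does that place the step among its like?

Three bonds have to be made: C4-O5, C8-O5 and H5-O10. Two have to be broken: O5-H5 and O5-O3. As drawn, from left to right, this step is an epoxidation of an alkene by a peracid (the Prilezhaev reaction).

The alkene `[CH2:4]=[C:8](C)CO` carries the double bond C4-C8. C4 is a terminal methylene carbon with two hydrogens and no other substituent. C8 is the inner alkene carbon: it bears a methyl group and a hydroxymethyl group and has no hydrogen of its own. The hydroxyl oxygen of that group stands two bonds away from C8, and none of its bonds is among those that change. The peracid `C[C:9](=[O:10])[O:3][OH:5]` has a methyl group on C9, its carbonyl carbon. C9 is doubly bonded to O10 and singly bonded to O3. O3 is bonded to O5, and O5 bears H5, so the reacting atoms of the peracid form the chain O10, C9, O3, O5, H5.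

O5 is the atom handed over: it leaves O3 and ends up bonded to both C4 and C8. H5 leaves O5 and ends up on O10. C4-C8 drops to a single bond. O3-C9 rises to a double bond. C9-O10 drops to a single bond. All eight of these changes belong to the same step.

C4, C8 and O5 make up the three-membered ring of the epoxide `C[C@@:8]1(CO)[CH2:4][O:5]1`. In this product C8 still bears its methyl and hydroxymethyl groups, and it is now a stereocentre, drawn with a defined configuration, while C4 remains a methylene carbon. The other product, `C[C:9](=[O:3])[OH:10]`, is acetic acid: C9 keeps its methyl group, O3 is now the carbonyl oxygen, and O10 is the hydroxyl oxygen bearing the former H5.

Energies are electronic, at B3LYP-D3(BJ)/def2-SVP in the gas phase, counted from the complex of the two partners; how far a bond has come means the share made of its change in Wiberg bond order between the path's two ends. This step's barrier is 18.0 kcal/mol and its reaction energy -60.0 kcal/mol. The saddle point in numbers: C4-O5 2.02 Å (bond order 0.35), C8-O5 2.21 Å (bond order 0.22), H5-O10 1.60 Å (bond order 0.17), O5-H5 1.02 Å (bond order 0.70) and O5-O3 1.85 Å (bond order 0.50). At the saddle point the several forming and breaking bonds have come 27% of their way on the mean; its class, 120 steps computed alike, has a median of 28%, with eight of ten from 23% to 32%: this step lies inside that span. These steps split at their median reaction energy, -52.6 kcal/mol: the more downhill half has its saddle points at a median of 27%, the other half at 29%: in this class the bonds have come less far at the saddle points of the more downhill steps; this step is of the more downhill half. Taken class by class, 87 classes computed alike: the classes' saddle points lie at a median of 27% in the third with the most downhill median reaction energies (-107.9 kcal/mol to -31.5 kcal/mol), 39% in the middle third, 51% in the third at the uphill end (-9.5 kcal/mol to +39.7 kcal/mol); this step's class, at -52.6 kcal/mol, belongs to the first third; for related steps textbooks know this direction, the more downhill the earlier the saddle point, as the Hammond postulate. On a next step of this step's class allow for 5 points to either side of the class's median: eight of ten or more of its steps lie within that; less far the more downhill that next step is.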